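Student: In `c1cc([C:4]2=[CH:1][C@@H:7]3O[C@H:9]2[CH:2]=[CH:5]3)co1>>[CH:5]#[CH:2].c1cc(-[c:4]2[cH:9]o[cH:7][cH:1]2)co1`, where along its path does the saddle point lie, and does this step go with others of its kind?

Tutor: Two bonds have to break, C9-C2 and C7-C5. The other four changes fall on bonds that are already in place: C9-C4, C1-C7 and C5-C2 go up in order, and C4-C1 goes down. The step drawn here, read from left to right, is a retro-Diels-Alder loss of an alkyne from a 7-oxanorbornadiene to a furan.

Take the reactant on its own. Six carbons, C7, C1, C4, C9, C2 and C5, make up a six-membered ring, and an oxygen atom bridges C7 and C9 across that ring. These two carbons are the bridgeheads, and each carries one hydrogen. Three bridges run between them: the oxygen alone, the pair C1 and C4 with the double bond C4-C1, and the pair C2 and C5 with the double bond C5-C2.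

Now look at what sits on these atoms. The one substituent is a furyl group on C4, joined through the ring carbon once removed from that ring's oxygen. C1, C2 and C5 each carry one hydrogen. C9 has the furyl-bearing C4 as its neighbour, while C7 has C1 with its hydrogen, so the two breaking bonds have different surroundings on the side of the substituted bridge. On the other bridge, C2 and C5 carry the same groups.

Next, follow the atoms to the products. C2 and C5 leave as ethyne, with one hydrogen on each carbon, and C5-C2 becomes a triple bond. The atoms left behind, C7, C1, C4, C9 and the oxygen, make up a five-membered ring, which is the new furan. The oxygen keeps its two bonds to C7 and C9. In the new ring, C9-C4 rises to a double bond, C1-C7 rises to a double bond, and C4-C1 drops to a single bond. The furyl group stays on C4, so the second product is two furan rings joined by a single bond, each through the carbon once removed from its own oxygen.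

How far a bond has come means the share that it has made of its change in Wiberg bond order between the path's two ends; energies are electronic, at B3LYP-D3(BJ)/def2-SVP, in the gas phase, counted from the minimum at the reactant end of the path. 36.8 kcal/mol up to the saddle point, +11.2 kcal/mol from end to end of the path. At the saddle point C9-C2 measures 2.10 Å (bond order 0.42) and C7-C5 measures 2.22 Å (bond order 0.37). There the two breaking bonds have come 60% of their way on the mean; in its class, 90 steps computed alike, the median is 60% and eight of ten lie between 59% and 62%: this step lies at that median. Up to a reaction energy of +11.2 kcal/mol, their median, these steps make up the less uphill half, with saddle points at a median of 60%; the other half at 61%: within a point of each other: in this class the two halves do not part; this step is of the less uphill half. Three classes, computed alike and ordered by their median reaction energies, each with that median and, behind it, the median of how far the bonds have come at its saddle points: 65 steps of the kind a loss of carbon dioxide from a dioxazolone to an isocyanate (the Lossen type): -46.0 kcal/mol, 45%; 54 steps of the kind a ring closure of an alpha-diazoimine to a 1,2,3-triazole: -22.4 kcal/mol, 20%; this step's own class, 90 steps: +11.2 kcal/mol, 60%. A next step of this step's class has 2 points to allow for around the class's median: eight of ten or more of its steps keep within that.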